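In the furan `CO[c:4]1[cH:6][cH:9]o[cH:7]1`, a methoxy group sits on C4, next to C7, and the ring oxygen links C7 to C9. In the aldehyde `COCC[CH:1]=[O:3]`, C1 carries a methoxyethyl chain and is double-bonded to O3.

The step as drawn is `CO[c:4]1[cH:6][cH:9]o[cH:7]1.COCC[CH:1]=[O:3]>>COCC[C@@H:1]1[C@@H:7]2O[C@@H:9]([CH:6]=[C:4]2OC)[O:3]1`.

As drawn, from left to right, this step is a hetero-Diels-Alder reaction of a diene with a heterodienophile.

Which bonds change? C7-C1 and C9-O3 form. C1-O3, C4-C7 and C6-C9 drop to single bonds, and C4-C6 rises to a double bond. On this exo path, the reacting atoms form a ring of six atoms at the transition state.

How high should the barrier be? The forecaster reasoned that the furan would have to give up the stabilisation of its ring. The forecaster judged the carbonyl a poor partner for its strong, polarized pi bond. The forecaster expected the methoxy group on C4 to send electron density mostly toward C7 and to help the attack on C1.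

Where should the step end? The forecaster reasoned that two new sigma bonds would be paid for with the aldehyde pi bond and the conjugation of the furan. The forecaster thought a carbonyl pi bond would leave less driving force than a carbon-carbon pi bond. The forecaster expected the bicyclic product to pay a penalty in its rings and the enol ether to give slight compensation. On balance, the product should lie below the separated reactants.

What does the calculation give for the climb? Here the level is ωB97M-V/def2-TZVP//B3LYP-D3(BJ)/def2-SVP in the gas phase, energies are told in electronic energy and a barrier is measured from the separated molecules, save where something else is named. The saddle point stands at a 19.6 kcal/mol barrier above the separated molecules, in electronic energy at ωB97M-V/def2-TZVP//B3LYP-D3(BJ)/def2-SVP in the gas phase. The blind forecast of 26.0 kcal/mol for the barrier in electronic energy above the separated molecules at ωB97M-V/def2-TZVP//B3LYP-D3(BJ)/def2-SVP in the gas phase lies 6.4 kcal/mol over the calculated value.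

From where is the climb counted? The two partners also form a complex, and this gives a second zero. From that complex, the step has a 24.0 kcal/mol barrier above the complex of the two partners, in electronic energy at ωB97M-V/def2-TZVP//B3LYP-D3(BJ)/def2-SVP in the gas phase. Counted from the complex of the two partners the barrier in electronic energy at B3LYP-D3(BJ)/def2-SVP in the gas phase is 6.6 kcal/mol higher than counted from the separated molecules. One caution: in a basis of this size each partner borrows the other's basis functions once the two are close, which lowers the complex and the transition state by a few kcal/mol against the separated molecules (basis-set superposition).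

What does a change of level do? One set of structures, the saddle point and the minima on both sides as optimised at B3LYP-D3(BJ)/def2-SVP, gives a barrier in electronic energy above the separated molecules in the gas phase of 17.4 kcal/mol at B3LYP-D3(BJ)/def2-SVP, 21.6 kcal/mol at B3LYP-D3(BJ)/def2-TZVP, 13.8 kcal/mol at PBE0-D3(BJ)/def2-SVP, 18.5 kcal/mol at ωB97X-D/def2-SVP and 19.6 kcal/mol at ωB97M-V/def2-TZVP. One shift concerns the basis set: going from B3LYP-D3(BJ)/def2-SVP to B3LYP-D3(BJ)/def2-TZVP//B3LYP-D3(BJ)/def2-SVP, in electronic energy in the gas phase, raises the barrier, counted from the separated molecules, by 4.2 kcal/mol. Two others concern the functional: going from B3LYP-D3(BJ)/def2-SVP to PBE0-D3(BJ)/def2-SVP//B3LYP-D3(BJ)/def2-SVP, in electronic energy in the gas phase, lowers the barrier, counted from the separated molecules, by 3.6 kcal/mol, while going from B3LYP-D3(BJ)/def2-SVP to ωB97X-D/def2-SVP//B3LYP-D3(BJ)/def2-SVP, in electronic energy in the gas phase, raises the barrier, counted from the separated molecules, by 1.1 kcal/mol.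

Two solvents come next. For acetonitrile, the barrier, counted from the separated molecules, moves by 0.2 kcal/mol on the way from the gas phase into a conductor-like polarizable continuum model of acetonitrile, at B3LYP-D3(BJ)/def2-SVP, in electronic energy: the two values count as about the same, and the barrier, counted from the separated molecules, moves by 0.1 kcal/mol on the way from the gas phase into the SMD (solvation model based on density) continuum model of acetonitrile, at B3LYP-D3(BJ)/def2-SVP, in electronic energy: the two values count as about the same. For toluene, the barrier, counted from the separated molecules, moves by 0.1 kcal/mol on the way from the gas phase into a conductor-like polarizable continuum model of toluene, at B3LYP-D3(BJ)/def2-SVP, in electronic energy: the two values count as about the same, and the barrier, counted from the separated molecules, moves by 0.3 kcal/mol on the way from the gas phase into the SMD (solvation model based on density) continuum model of toluene, at B3LYP-D3(BJ)/def2-SVP, in electronic energy: the two values count as about the same.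

Where does the step lead? The two sides differ by a reaction energy that comes to -5.1 kcal/mol between the separate, relaxed molecules of the two sides, in electronic energy at ωB97M-V/def2-TZVP//B3LYP-D3(BJ)/def2-SVP in the gas phase. As to the energy of the whole step, the blind forecast of -3.0 kcal/mol for the reaction energy in electronic energy between the separate, relaxed molecules of the two sides at ωB97M-V/def2-TZVP//B3LYP-D3(BJ)/def2-SVP in the gas phase lies 2.1 kcal/mol over the calculated value. The path closes with a reaction energy that comes to 2.1 kcal/mol between the minima at the two ends of the path, in electronic energy at ωB97M-V/def2-TZVP//B3LYP-D3(BJ)/def2-SVP in the gas phase. The geometry's own level gives a reaction energy that comes to 8.0 kcal/mol between the minima at the two ends of the path, in electronic energy at B3LYP-D3(BJ)/def2-SVP in the gas phase.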